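On seeing the structures, the forecaster thought of a ring enlargement in which a three-membered ring should give way to a five-membered one. The reactant is `[H]/N=C1\OC1(C)/C(C)=N/C`, with labels `[H]/N=[C:2]1\O[C:3]1(C)/[C:1](C)=[N:7]/C`. Its small ring consists of C2, an oxygen atom and C3. C2 carries an exocyclic imine group. C3 carries a methyl group and the side-chain carbon C1, which is doubly bonded to the methyl-bearing nitrogen N7. The product is `[H]/N=[c:2]1\o[c:3](C)[c:1](C)[n:7]1C`, a single molecule with a five-membered ring made of N7, C1, C3, the oxygen atom and C2. Between the two drawings C2-C3 breaks and N7-C2 forms. The four reacting atoms C2, C3, C1 and N7 form a ring of four at the transition state.

The forecaster reasoned that the barrier would be set mainly by the cost of stretching the carbon-carbon bond of the small ring while the new nitrogen-carbon bond had built up only weakly. It reasoned that a heterolytic opening would place positive charge on C2 and negative charge on C3, and that the neighbouring imine carbon should stabilise the latter. The forecaster argued that the short side chain would keep N7 close to C2, so that the attack of the nitrogen lone pair could accompany the opening and should make it cheaper than an unassisted opening. The forecaster assumed that the bond at the quaternary carbon would have to lengthen a good deal and that the framework would have to twist to let N7 approach C2. For the geometry, the forecaster pictured the old bond as clearly stretched and expected the new bond to be the longer of the two. The forecaster judged that a strongly stabilised product should push the transition state toward the reactant side, but that the stretching of the old bond should pull it back, so the guess was a central transition state.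

The geometry of the calculation comes next. The saddle point shows 1.71 Å for C2-C3 and 1.86 Å for N7-C2 at the transition state. For the electronic description of that structure, the bond orders are of Wiberg's kind, in the IAO basis and the charges are IAO charges, at B3LYP-D3(BJ)/def2-SVP on the data set's geometries. The calculation gives C2-C3 with a bond order of 0.52 at the transition state and N7-C2 with a bond order of 0.47. On how far each has come: C2-C3 has made 44% of its change in bond order, and N7-C2 has made 41% of its change in bond order. For the pair as a whole, on average the two forming and breaking bonds stand at 43% of their change in bond order. The two other bonds of the four-membered array appear as N7-C1 with a bond order of 1.58 and C3-C1 with a bond order of 1.18. The charges that the calculation gives are 0.41 e on C2, 0.05 e on C3 and -0.19 e on N7.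

The question of height comes next, and a convention is needed for it: the level is B3LYP-D3/TZVP in the gas phase and the energies are given in electronic energy, unless something else is named; a barrier is counted from the reactant as the data set optimised it on its own. The saddle point and the energies, at B3LYP-D3/TZVP, come from the RGD1 data set, which assigned the saddle point to this reaction with a trained classifier and reports no path followed from it at a DFT level; ours, on the data set's geometries, are the bond orders and charges, at B3LYP-D3(BJ)/def2-SVP. The data set lists this step in the opposite direction: the side told here as the reactant is the one that it lists as the product, and the barrier told here is counted from the data set's own energies of the saddle point and of that side. The calculation gives a barrier in electronic energy at B3LYP-D3/TZVP in the gas phase (above the reactant as the data set optimised it on its own) that comes to 48.4 kcal/mol. Between the two sides it gives a -33.5 kcal/mol reaction energy in electronic energy at B3LYP-D3/TZVP in the gas phase (between the molecules of the two sides, each as the data set optimised it on its own). The way back from the five-membered ring has a reverse barrier in electronic energy at B3LYP-D3/TZVP in the gas phase (above the product as the data set optimised it on its own) that comes to 81.9 kcal/mol.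

The verdicts can be taken item by item. On the height: the blind forecast of 28.0 kcal/mol for the barrier in electronic energy at B3LYP-D3/TZVP in the gas phase (above the reactant as the data set optimised it on its own) was 20.4 kcal/mol too low. On the breaking bond: the blind forecast of 2.05 Å for C2-C3 at the transition state was 0.34 Å too long. On the forming bond: the forecast of 2.20 Å for N7-C2 was 0.34 Å too long. On the position of the saddle point: the blind forecast that the transition state would be central holds: the saddle point is central.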